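How high is the barrier when this molecule reacts as drawn, `CC(C)(C)[CH2:4]\[CH:3]=[CH:10]/[CH:1]=[CH:9]\[CH:5]=[CH:11]\F>>CC(C)(C)\[CH:4]=[CH:3]/[CH:10]=[CH:1]\[CH:9]=[CH:5]/[CH2:11]F`, and what does its transition state look like?

Let us begin with somebody who had only these structures to go on. On seeing them the forecaster thought of a thermal shift of a hydrogen across a triene. Before following that thought, read the drawing with me. C4 carries the tert-butyl group and H4, and it is the saturated carbon at one end of the chain. At the other end stands C11, which bears the fluorine. In the reactant, C3-C10, C1-C9 and C5-C11 are the three double bonds. In the product, the former H4 is attached to C11, so H4-C4 breaks and H4-C11 forms. C4-C3, C10-C1 and C9-C5 each rise to a double bond, and C3-C10, C1-C9 and C5-C11 each drop to a single bond.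

The step drawn here, read from left to right, is a [1,7]-sigmatropic hydrogen shift.

Now back to the forecaster's reasoning, which ran from the chain to the energy. The forecaster reasoned that the hydrogen must pass from one face of the chain to the other. It reasoned that a delocalized cyclic transition state should favour the shift. The twisting of the chain and the partial breaking of H4-C4 should still cost energy. The tert-butyl group was thought to weaken H4-C4 slightly. Fluorine on C11 should make that carbon a slightly better acceptor for the arriving hydrogen. Both groups should make the step mildly exothermic and should trim the barrier a little.

From there the forecaster turned to the geometry. It expected the hydrogen to stand about midway between C4 and C11. The forming bond to C11 should be marginally longer than the breaking bond to C4, because the step was expected to be somewhat exothermic. The forecaster concluded that the transition state would be central.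

With that reasoning in front of us, we can open the calculation and take one question at a time. For the energies we need a common footing: the level is ωB97M-V/def2-TZVP//B3LYP-D3(BJ)/def2-SVP in the gas phase and the energies are given in electronic energy, unless something else is named; a barrier is counted from the reactant at its lowest located minimum. The climb to the saddle point is the natural place to start, and it helps to see it across several methods on the same structures.

Keeping the structures of the saddle point and of the minima on both sides as B3LYP-D3(BJ)/def2-SVP gave them, the barrier in electronic energy above the reactant at its lowest located minimum in the gas phase is 31.3 kcal/mol at B3LYP-D3(BJ)/def2-SVP, 36.8 kcal/mol at B3LYP/6-31G(d), 36.4 kcal/mol at M06-2X/6-311+G(d,p), 35.1 kcal/mol at ωB97X-D/6-311+G(d,p) and 38.7 kcal/mol at ωB97M-V/def2-TZVP. The blind forecast of 22.0 kcal/mol for the barrier in electronic energy above the reactant at its lowest located minimum at ωB97M-V/def2-TZVP//B3LYP-D3(BJ)/def2-SVP in the gas phase lies 16.7 kcal/mol under the calculated value.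

You may then ask how the two ends of the step compare. Between them the calculation has a reaction energy of 6.1 kcal/mol in electronic energy between the separate, relaxed molecules of the two sides at ωB97M-V/def2-TZVP//B3LYP-D3(BJ)/def2-SVP in the gas phase. At this level the step is endothermic, so the forecaster's guess that it would be mildly exothermic does not hold.

A surrounding medium is the next thing to try on the climb. Going from the gas phase to the SMD (solvation model based on density) continuum model of toluene at B3LYP-D3(BJ)/def2-SVP, in electronic energy, moves the barrier, counted from the reactant at its lowest located minimum, by 0.2 kcal/mol, which counts as about the same. Going from the gas phase to the SMD (solvation model based on density) continuum model of acetonitrile at B3LYP-D3(BJ)/def2-SVP, in electronic energy, moves the barrier, counted from the reactant at its lowest located minimum, by 0.4 kcal/mol, which counts as about the same.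

Now follow the hydrogen itself along the route. In the calculation, the path has a single stage. The route opens with H4-C4 measuring 1.10 Å at the reactant end of the path, and the saddle point has H4-C4 measuring 1.39 Å at the transition state. The forecast of 1.38 Å for H4-C4 is 0.01 Å shorter than the calculated value and counts as a hit.

Look next at the receiving carbon. The route closes with H4-C11 measuring 1.10 Å at the product end of the path, and the saddle point has H4-C11 measuring 1.32 Å at the transition state. The forecast of 1.43 Å for H4-C11 is 0.11 Å longer than the calculated value. Set the two partial bonds side by side at that point: H4-C4 at the transition state, 1.39 Å, is longer than H4-C11, 1.32 Å. The forecaster's guess that the forming bond would be marginally the longer of the two does not hold.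

Distances are one measure, and bond orders are another. By bond order is meant the Wiberg bond order in the IAO basis, by charge the IAO charge, at B3LYP-D3(BJ)/def2-SVP. The hydrogen at the saddle point carries an H4-C11 bond order of 0.50 at the transition state and an H4-C4 bond order of 0.41. Along the chain, the three bonds drawn single in the reactant show a C4-C3 bond order of 1.34, a C10-C1 bond order of 1.42 and a C9-C5 bond order of 1.48. The three bonds drawn double there show a C3-C10 bond order of 1.46, a C1-C9 bond order of 1.40 and a C5-C11 bond order of 1.28.

Now put those orders on a scale from reactant to product. H4-C11 has made 53% of its change in bond order, and H4-C4 has made 57% of its change in bond order. H4-C4 and H4-C11 are about equally far along at the transition state. The two forming and breaking bonds have made 55% of their change in bond order on average at the transition state, with a synchronicity of 0.97 at the transition state. The blind forecast that the transition state would be central holds: this is a central transition state.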